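We start at the reactant end of the path, with the ring whole, and we put the molecule on the board: `Cn1nnc(-c2ccccc2[N+](=O)[O-])n1`. Beside it goes the full step, with labels on the reacting atoms: `C[n:3]1[n:7][n:4][c:2](-c2ccccc2[N+](=O)[O-])[n:5]1>>C[N-:3][N+:5]#[C:2]c1ccccc1[N+](=O)[O-].[N:7]#[N:4]`. The step drawn here, read from left to right, is a loss of dinitrogen from a 2,5-disubstituted tetrazole to a nitrile imine.

Let us walk round the ring. It has five members: N3, N7, N4, C2 and N5, and N5 closes back onto N3. Four of the ring atoms are nitrogen and one is carbon. The methyl group stands on N3. C2 carries a phenyl ring, and that phenyl ring bears a nitro group on the carbon next to the junction. The ring itself carries no formal charge as drawn.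

Now the right-hand side of the arrow. N7 and N4 leave as dinitrogen, joined to each other by a triple bond. What remains is an open chain: the methyl group on N3, N3 joined to N5, and N5 joined to C2 by a triple bond, with the phenyl ring still on C2. N3 carries a formal negative charge there and N5 a formal positive one. The methyl group and the nitro group are drawn alike on both sides. So two ring bonds must break, C2-N4 and N3-N7, and those are the two we watch.

Two conventions go in the corner of the board. Energies are given in electronic energy at B3LYP-D3(BJ)/def2-SVP in the gas phase, unless something else is named, and a barrier is counted from the minimum at the reactant end of the path. Likewise, bond orders are Wiberg bond orders in the IAO basis and charges are IAO charges.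

Take C2-N4 and N3-N7 in the ring: at 2% of the stretch of the path in which the bonds change the electronic energy at B3LYP-D3(BJ)/def2-SVP in the gas phase is 9.3 kcal/mol above the minimum at the reactant end of the path, with C2-N4 at 1.38 Å (bond order 1.28), N3-N7 at 1.43 Å (1.18).

Where does the transition state lie? The transition state lies at 55% of the stretch of the path in which the bonds change.

We look at C2, N4, N3 and N7 at that saddle point: at 55% of the stretch of the path in which the bonds change the electronic energy at B3LYP-D3(BJ)/def2-SVP in the gas phase is 42.7 kcal/mol above the minimum at the reactant end of the path, with C2-N4 at 1.80 Å (bond order 0.53), N3-N7 at 2.15 Å (0.33).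

How high is the barrier? We write down a barrier in electronic energy above the minimum at the reactant end of the path at B3LYP-D3(BJ)/def2-SVP in the gas phase that comes to 42.7 kcal/mol. Beside it we set a barrier in electronic energy above the minimum at the reactant end of the path at ωB97M-V/def2-TZVP//B3LYP-D3(BJ)/def2-SVP in the gas phase that comes to 52.0 kcal/mol.

How far have the bond changes come at this saddle point? Judged by how far the bond changes have come at the transition state, 68% on average (under 40% early, over 60% late), the transition state is late; the per cent of the stretch says where it lies on the way, which is another measure. The path runs in one stage.

We return to C2-N4 and N3-N7: at 99% of the stretch of the path in which the bonds change the electronic energy at B3LYP-D3(BJ)/def2-SVP in the gas phase is 28.5 kcal/mol above the minimum at the reactant end of the path, with C2-N4 at 2.43 Å (bond order 0.07), N3-N7 at 2.53 Å (0.07).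

At 99% of that stretch the path is not yet at its end: the energy there lies 10.9 kcal/mol above the minimum at the product end of the path. The calculation gives a reaction energy of 17.6 kcal/mol in electronic energy between the minima at the two ends of the path at B3LYP-D3(BJ)/def2-SVP in the gas phase.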